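Which bonds have to be made and broken in `c1ccc(O[C:3]([CH:9]=[C:10]=[O:8])=[O:6])cc1.FC[CH:5]=[O:2]>>FC[C@@H:5]1[O:6][C:3](Oc2ccccc2)=[CH:9][C:10](=[O:8])[O:2]1`, and what happens to the barrier of this step between two kinds of calculation?

The step drawn here, read from left to right, is a [4+2] cycloaddition of an alpha-oxoketene with a carbonyl compound to a 1,3-dioxin-4-one.

The bonds to be made are O6-C5 and C10-O2. Every atom stays bonded to the neighbours it starts with, and the remaining changes are changes of bond order.

Take the partners one at a time. In the alpha-oxoketene `[O:8]=[C:10]=[CH:9][C:3](=[O:6])Oc1ccccc1`, C10 is the ketene carbon, double-bonded to O8 and to C9. C9 bears one hydrogen and is singly bonded to C3. C3 is the ester carbon, double-bonded to O6 and singly bonded to the oxygen of the phenoxy group. The aldehyde `[O:2]=[CH:5]CF` brings C5 and O2, joined by a double bond, and C5 bears one hydrogen and a fluoromethyl group.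

The ester oxygen O6 bonds to the aldehyde carbon C5, and the ketene carbon C10 bonds to the aldehyde oxygen O2. In the same step, O6-C3 drops to a single bond, C3-C9 rises to a double bond, C9-C10 drops to a single bond, and C5-O2 drops to a single bond.

What is new in the product `[O:8]=[C:10]1[CH:9]=[C:3](Oc2ccccc2)[O:6][C@@H:5](CF)[O:2]1` is a six-membered ring of C5, O6, C3, C9, C10 and O2. C5 now bears two ring oxygens, a hydrogen and the fluoromethyl group, and it is drawn with a defined configuration. C3 keeps its phenoxy group, and C10 is now a ring carbonyl carbon with O8 as its oxygen.

Counted from the complex of the two partners: electronic energies, gas phase, geometries from B3LYP-D3(BJ)/def2-SVP throughout. The barriers here count from the complex to which the two molecules first bind: at B3LYP-D3(BJ)/def2-SVP it lies 8.7 kcal/mol below them, and from them the barrier would read -0.7 kcal/mol, a negative number. The depth of the complex is no sharp number here: in a double-zeta basis close partners borrow each other's basis functions, and that lowers both the complex and the transition state by a few kcal/mol against the separated molecules. At B3LYP-D3(BJ)/def2-SVP this step's barrier is 8.0 kcal/mol, at B3LYP-D3(BJ)/def2-TZVP 9.7 kcal/mol: a move by +1.7 kcal/mol. The 248 steps of its class computed alike show +1.7 kcal/mol in the median for that change, eight of ten between +0.8 kcal/mol and +2.4 kcal/mol: this step lies inside that span. What to allow for on a next step of this class computed alike: 0.9 kcal/mol around the barrier at B3LYP-D3(BJ)/def2-SVP with the class's median added, as in eight of ten or more of these steps. For this step the sum is 9.7 kcal/mol and the barrier at B3LYP-D3(BJ)/def2-TZVP 9.7 kcal/mol: 0.0 kcal/mol apart, within the allowance; taken as it is, the barrier at B3LYP-D3(BJ)/def2-SVP misses that at B3LYP-D3(BJ)/def2-TZVP by 1.7 kcal/mol; this step is itself among the 248 steps counted.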